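`O=[C:5]1[CH2:6][C@:1](c2ccccc2)(c2ccncc2)[O:9]1>>O=[C:5]=[O:9].c1ccc([C:1](c2ccncc2)=[CH2:6])cc1`

`O=[C:5]1[CH2:6][C@:1](c2ccccc2)(c2ccccc2F)[O:9]1>>O=[C:5]=[O:9].Fc1ccccc1[C:1](c1ccccc1)=[CH2:6]`

The pair shown is made of two reactions of a single class: from left to right as drawn, a loss of carbon dioxide from a beta-lactone ([2+2] cycloreversion to an alkene) each time.

One group on C1 separates the two reactions: a 4-pyridyl ring in the 4-pyridyl member, a 2-fluorophenyl ring in the 2-fluorophenyl member. On the left-hand side of each stands one molecule, a four-membered ring made of C1, C6, C5 and O9. C5 is the carbonyl carbon of the lactone, C6 is a methylene, and C1 carries a phenyl ring as well as the group that varies. On the right-hand side stand two molecules: carbon dioxide, built on C5 and O9, and an alkene whose double-bonded carbons are C1 and C6.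

In both members, two ring bonds are gone on the right-hand side: C6-C5 and C1-O9. C6-C1 rises to a double bond, and O9-C5 rises to a double bond.

The varied group is bonded directly to C1, one of the atoms whose bonds change, on both sides of the reaction: to a ring carbon of the lactone on the left, to a carbon of the alkene double bond on the right. The carbon dioxide holds no part of it. In the 4-pyridyl member the ring nitrogen stands across the ring from the carbon attached to C1. In the 2-fluorophenyl member the fluorine stands on the ring carbon next to that attachment point.

The four numbers rest on the structures optimised at B3LYP-D3(BJ)/def2-SVP, on which the harmonic frequencies are computed at the same level; only the kind of energy changes; level and medium stay B3LYP-D3(BJ)/def2-SVP and the gas phase; a reaction energy is, for both members, the difference between the separate, relaxed molecules of the two sides, left-hand side subtracted from right-hand side; which member has the lower, that is the more negative, reaction energy is said only for differences above 1.0 kcal/mol; each free energy is that of ideal gases at 1 atm and 298.15 K; two product molecules have more free motion than the one reactant had, and only the free energy counts that gain of entropy.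

The 4-pyridyl member has a reaction energy of -12.1 kcal/mol in electronic energy, the 2-fluorophenyl member one of -9.8 kcal/mol: the 4-pyridyl member is lower in reaction energy by 2.3 kcal/mol.

In free energy the reaction energy of the 4-pyridyl member is -24.9 kcal/mol and that of the 2-fluorophenyl member -23.2 kcal/mol; the 4-pyridyl member's reaction energy is the lower of the two, by 1.7 kcal/mol.

The difference, the 2-fluorophenyl member's reaction energy less the 4-pyridyl member's, is what a formal exchange would cost or give: the 2-fluorophenyl member's reaction forwards together with the 4-pyridyl member's backwards.

Between electronic energy and free energy the shifts in reaction energy are -12.8 kcal/mol for the 4-pyridyl member, -13.4 kcal/mol for the 2-fluorophenyl member; the difference between the two changes by 0.6 kcal/mol, from +2.3 kcal/mol to +1.7 kcal/mol.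

For 196 pairs from 106 reactions of the class, 0.4 kcal/mol is the median size of a difference's change, 13.7 kcal/mol that of a reaction energy's shift; in eight pairs out of ten the change is 0.7 kcal/mol or less; a lower member can be named in electronic energy in 140 pairs: in free energy the same member is lower in 133, the other in none, and the call is too close in 7; that count includes this pair.

For one more pair from the class, estimate the difference in free energy by the one in electronic energy; eight times out of ten the two lie within 0.7 kcal/mol; of the 140 ranked pairs the ranking survives in 133; for a single reaction energy the median shift is 13.7 kcal/mol, two times the difference's 0.4 kcal/mol or more; the accuracy of the harmonic treatment is not what these counts test.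

In this pair the difference changes by 0.6 kcal/mol, within the rule's 0.7 kcal/mol; the ranking is the same both times: the 4-pyridyl member lies lower in electronic energy and in free energy.

How often such an estimate holds was counted on some computed cases of the class; for further cases it may hold less often.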